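Which bonds does the step `COC[C:8]#[C:5][CH2:4][B:3]1OCCO1.C[CH:2]=[O:9]>>COC[C:8](=[C:5]=[CH2:4])[C@H:2](C)[O:9][B:3]1OCCO1` make and break, and what separates its two sides? In `COC[C:8]#[C:5][CH2:4][B:3]1OCCO1`, a methoxymethyl group sits on the alkyne carbon C8, and the other alkyne carbon, C5, carries the methylene carbon C4, which bears the boron atom B3. B3 belongs to a ring of five atoms, closed by two oxygens and a two-carbon bridge. In `C[CH:2]=[O:9]`, which is acetaldehyde, a methyl group sits on the carbonyl carbon C2, and O9 is the carbonyl oxygen. The step drawn here, read from left to right, is a propargylboration of an aldehyde, in which the far end of the triple bond takes the carbonyl carbon over a ring of six.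

The left side holds these two molecules, and the right side holds one, `[CH2:4]=[C:5]=[C:8](COC)[C@H:2](C)[O:9][B:3]1OCCO1`, an allene with C5 as its central carbon. C8-C2 forms, a new bond that joins the two carbon skeletons. B3-O9 forms as well, and C4-B3 breaks. On the product side, B3 carries three oxygens: O9 and the two of its ring. O9 now links C2 to B3, and O9-C2 drops to a single bond. C5-C4 rises to a double bond, which leaves C4 as a methylene end of the allene. C8-C5, a triple bond on the left, is a double bond on the right. C2 is a stereocentre in the product, drawn with one configuration.

For both reaction energies the reactant side's energy is taken off the product side's: a difference between the separate, relaxed molecules of the two sides; a single level serves throughout, B3LYP-D3(BJ)/def2-SVP in the gas phase, for geometries and harmonic frequencies too; the class is one in which two molecules become one. In electronic energy the reaction energy is -49.2 kcal/mol, with zero-point energy -45.1 kcal/mol: this step's correction comes to +4.1 kcal/mol. Zero-point energy is what vibrations hold even at absolute zero, and the correction is its change from the reactant side to the product side; one molecule made from two has more vibrations than the two had together. Class aside, over 30,156 computed steps in which two molecules become one, none larger than 28 non-hydrogen atoms, the corrections centre on a median of +4.5 kcal/mol, with four in five between +3.4 kcal/mol and +5.6 kcal/mol; so the rule by the count of molecules reads, for a step of no known class: its electronic reaction energy plus 4.5 kcal/mol, with 1.1 kcal/mol as the margin. That margin comes from the classes counted, most of them cycloadditions, and holds less often outside them. Within the class, over 48 counted steps, the correction has its median at +3.8 kcal/mol; +3.1 kcal/mol to +4.3 kcal/mol holds four of five; this step lies inside that range. The reaction energy with zero-point energy of a further step of this class is estimated as its electronic reaction energy plus 3.8 kcal/mol, the margin being 0.7 kcal/mol, and at least four in five of the counted corrections lie that near the median; what the margin covers is the correction's spread, not the error of a reaction energy. Worked on this step, the rule by the count of molecules gives -44.7 kcal/mol; the calculation has -45.1 kcal/mol; the two lie 0.4 kcal/mol apart, inside the count's margin of 1.1 kcal/mol. The class's rule, worked likewise: -49.2 kcal/mol plus 3.8 kcal/mol gives -45.4 kcal/mol, and that lies 0.3 kcal/mol from the computed -45.1 kcal/mol, inside the class's margin of 0.7 kcal/mol; here the class's rule comes nearer.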